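`C[Si](C)(C)[N:7]=[N+:4]=[N-:8].CO[CH:3]=[CH2:9]>>CO[C@@H:3]1[N:7]([Si](C)(C)C)[N:4]=[N:8][CH2:9]1`

`C[Si](C)(C)[N:7]=[N+:4]=[N-:8].COC[CH:3]=[CH2:9]>>COC[C@H:3]1[N:7]([Si](C)(C)C)[N:4]=[N:8][CH2:9]1`

Each of the two reactions drawn here, read from left to right, is a 1,3-dipolar cycloaddition of an azide to an alkene.

Both reactions start from the same azide, trimethylsilyl azide, and in both it meets an alkene with one substituted carbon and a bare methylene end. The azide is a chain of three nitrogens: N7 carries the trimethylsilyl group through silicon, N4 is the middle atom with the formal plus charge, and N8 is the free end with the formal minus charge. In the alkene, C3 carries the substituent and a hydrogen, and C9 is the methylene end. The labels mean the same atoms in the two reactions. Two bonds form: N7-C3 and N8-C9. Neither reaction breaks a bond outright as drawn; C3-C9 drops to a single bond and N7-N4 drops to a single bond. The one group that changes sits on C3, an atom that gains a bond. The methoxy member, with methyl vinyl ether, has the oxygen directly on C3. The methoxymethyl member, with allyl methyl ether, has a methylene carbon between C3 and that oxygen. Each product is a five-membered ring of C3, N7, N4, N8 and C9, a triazoline with a double bond between N4 and N8, the trimethylsilyl group on N7 and the changed group on C3.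

Every barrier below is computed at B3LYP-D3(BJ)/def2-SVP in the gas phase; two barriers that lie 1.0 kcal/mol or less apart count as too close to call; the geometries come from B3LYP-D3(BJ)/def2-SVP for both kinds of energy, the harmonic frequencies from the same level; the two barriers have one kind of zero: the separated molecules; a free energy here means 298.15 K and an ideal gas at 1 atm for every molecule; at the saddle point the two molecules move as one: of two molecules' translation and rotation only one molecule's is left, and the free energy counts that loss where the electronic energy does not.

In electronic energy one finds a barrier of 17.1 kcal/mol for the methoxy member and of 16.5 kcal/mol for the methoxymethyl member: the two lie 0.6 kcal/mol apart, too close to call.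

In free energy, the methoxy member has a barrier of 31.2 kcal/mol and the methoxymethyl member one of 30.1 kcal/mol: the methoxymethyl member has the lower one, by 1.1 kcal/mol.

The change from electronic energy to free energy moves the methoxy member's barrier by +14.1 kcal/mol and the methoxymethyl member's by +13.6 kcal/mol; the gap, the methoxymethyl member's barrier less the methoxy member's, goes from -0.6 kcal/mol to -1.1 kcal/mol: a move of 0.5 kcal/mol.

With 490 pairs of 505 reactions of this class counted, a single barrier moves by a median of 13.8 kcal/mol, the gap of a pair by a median of 0.5 kcal/mol, signs left aside; eight of ten gaps keep within 1.0 kcal/mol; 278 of the pairs have a gap that is called in electronic energy: in free energy the order is kept in 222 of these, turned round in none and too close to call in 56; the count holds this pair too.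

With a further pair of the class in view, what the gap is in electronic energy serves as the estimate in free energy, and 1.0 kcal/mol is what eight of ten keep within; against a gap's 0.5 kcal/mol, a barrier's own median move is 13.8 kcal/mol: twice as much or more; these numbers leave aside how near the harmonic treatment comes to the truth.

Here the gap moves by 0.5 kcal/mol and so lies within the 1.0 kcal/mol that eight of ten keep; the order of the two is too close to call in electronic energy and called in free energy, with the methoxymethyl member the lower.

How often such an estimate holds was counted on some computed cases of the class; for further cases it may hold less often.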